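The bonds to make and break in `C/[CH:7]=[CH:9]/[CH2:3][O:1]/[CH:2]=[CH:8]/c1ccc(O)cc1>>C[C@H:7]([CH:9]=[CH2:3])[C@H:8](c1ccc(O)cc1)[CH:2]=[O:1]` are C8-C7, which forms, and O1-C3, which breaks. O1 stands between C3 and C2. C3 is bonded to C9, C9 is double-bonded to C7, and C2 is double-bonded to C8, the carbon that carries the ring with the hydroxyl group. Around these atoms, C2-O1 rises to a double bond and C8-C2 drops to a single bond. C3-C9 rises to a double bond and C9-C7 drops to a single bond. At the transition state the reacting atoms form a ring of six atoms, in the chair shape. The step drawn here, read from left to right, is a Claisen-type [3,3]-sigmatropic rearrangement of an allyl vinyl or allyl aryl ether, sulfide or amine.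

How high is the saddle point of this step, and how does its number move with the kind of energy, the level of theory and the surrounding medium? A starting point comes first: unless something else is named, an energy here is an electronic energy at ωB97M-V/def2-TZVP on geometries from B3LYP-D3(BJ)/def2-SVP in the gas phase and a barrier is counted from the reactant at its lowest located minimum. On that footing the calculation arrives at a barrier that comes to 29.9 kcal/mol above the reactant at its lowest located minimum, in electronic energy at ωB97M-V/def2-TZVP//B3LYP-D3(BJ)/def2-SVP in the gas phase.

What happens when the nuclei are allowed their motion? Zero-point energy is the vibrational energy that a molecule keeps even in its lowest vibrational state. At B3LYP-D3(BJ)/def2-SVP in the gas phase, electronic energy with zero-point energy in place of electronic energy lowers the barrier, counted from the reactant at its lowest located minimum, by 1.6 kcal/mol.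

Where does enthalpy place it? At B3LYP-D3(BJ)/def2-SVP in the gas phase, enthalpy in place of electronic energy lowers the barrier, counted from the reactant at its lowest located minimum, by 2.0 kcal/mol.

And free energy? The harmonic treatment comes to a barrier that comes to 31.6 kcal/mol above the reactant at its lowest located minimum, in free energy (harmonic, 1 atm) at ωB97M-V/def2-TZVP//B3LYP-D3(BJ)/def2-SVP in the gas phase.

What does the treatment of the low modes do to that figure? At B3LYP-D3(BJ)/def2-SVP in the gas phase, free energy (low modes after Grimme, 1 atm) in place of electronic energy moves the barrier, counted from the reactant at its lowest located minimum, by 0.2 kcal/mol: the two values count as about the same.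

What remains of this series is the standard state. At B3LYP-D3(BJ)/def2-SVP in the gas phase, free energy (harmonic, 1 M) in place of electronic energy raises the barrier, counted from the reactant at its lowest located minimum, by 1.7 kcal/mol.

The next question keeps the atoms where they are and changes only the method: what does each method make of them? Level after level on the same structures (the saddle point and the minima on both sides, from B3LYP-D3(BJ)/def2-SVP), the barrier in electronic energy above the reactant at its lowest located minimum in the gas phase reads 24.1 kcal/mol at B3LYP-D3(BJ)/def2-SVP, 27.8 kcal/mol at B3LYP/6-31G(d), 25.9 kcal/mol at PBE0-D3(BJ)/def2-TZVP, 31.6 kcal/mol at ωB97X-D/def2-SVP and 29.9 kcal/mol at ωB97M-V/def2-TZVP. Set against the method of the geometries, going from B3LYP-D3(BJ)/def2-SVP to ωB97X-D/def2-SVP//B3LYP-D3(BJ)/def2-SVP, in electronic energy in the gas phase, raises the barrier, counted from the reactant at its lowest located minimum, by 7.5 kcal/mol.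

What happens once a continuum surrounds the molecule? For one solvent, the barrier, counted from the reactant at its lowest located minimum, falls by 1.4 kcal/mol on the way from the gas phase into a conductor-like polarizable continuum model of acetonitrile, at B3LYP-D3(BJ)/def2-SVP, in electronic energy. For the other, the barrier, counted from the reactant at its lowest located minimum, moves by 0.7 kcal/mol on the way from the gas phase into a conductor-like polarizable continuum model of toluene, at B3LYP-D3(BJ)/def2-SVP, in electronic energy: the two values count as about the same.

Where does the step lead?

The step has a -11.3 kcal/mol reaction energy between the minima at the two ends of the path, in electronic energy at B3LYP-D3(BJ)/def2-SVP in the gas phase.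

It also has a -14.9 kcal/mol reaction energy between the minima at the two ends of the path, in electronic energy at ωB97M-V/def2-TZVP//B3LYP-D3(BJ)/def2-SVP in the gas phase.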